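What happens, bond by bond, in `C[O:7][C@@:3](C)(N)[CH2:8][NH2:9]>>C[O:7][CH2:8][C:3](C)(N)[NH2:9]`?

Good question, and we can begin with nothing but the drawing. In the reactant, `C[O:7][C@@:3](C)(N)[CH2:8][NH2:9]`, C3 carries four groups: a methoxy group bound through O7, a methyl group, an unlabelled amino group, and the methylene carbon C8. C8 is the neighbour of C3. Besides C3 and its two hydrogens, C8 holds one more group, the amino group with N9. Two neighbouring carbons, then, each hold one of the groups we care about: O7 sits on C3 and N9 sits on C8.

Now read the other side, `C[O:7][CH2:8][C:3](C)(N)[NH2:9]`. There O7 sits on C8, still with its methyl group, and N9 sits on C3, beside the unlabelled amino group and the methyl group. The two carbons stay joined. C3 now bears two amino groups, and C8 is a methylene carbon that bears the methoxy group.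

Setting the two drawings against each other gives four bonds to follow. C3-O7 breaks and C8-N9 breaks. C3-N9 forms and C8-O7 forms. The calculation has the reacting atoms in a ring of four atoms at the transition state.

That leaves three things open, and we will keep them open for now. How high is the climb? Where on the path does the transition state lie? Do the four bonds change together, or one after the other?

We need two conventions for what comes next. For the energies, the level is B3LYP-D3(BJ)/def2-SVP in the gas phase and the energies are given in electronic energy, unless something else is named; a barrier is counted from the minimum at the reactant end of the path. The bond orders are of Wiberg's kind, in the IAO basis.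

Now walk along the path from the reactant end. Look at all four pairs of atoms at once, with C3 and O7 at the centre of your attention. 26% into the stretch of the path in which the bonds change, the electronic energy at B3LYP-D3(BJ)/def2-SVP in the gas phase stands at 43.8 kcal/mol above the minimum at the reactant end of the path; C3-N9 is 2.22 Å long (bond order 0.07), C8-O7 is 2.45 Å long (0.02), C3-O7 is 2.11 Å long (0.45), C8-N9 is 1.46 Å long (0.99).

Move on along the path and turn your eye to N9 and C3, and then to O7 and C8, the two pairs that are joined in the drawing of the other side. 61% into that stretch the energy stands at 78.0 kcal/mol; C3-N9 is 1.71 Å long (bond order 0.61), C8-O7 is 2.21 Å long (0.17), C3-O7 is 2.49 Å long (0.04), C8-N9 is 1.62 Å long (0.73). At 61% of that stretch the path is not yet at its end: the energy there lies 77.9 kcal/mol above the minimum at the product end of the path. The calculation gives a 0.1 kcal/mol reaction energy in electronic energy between the minima at the two ends of the path at B3LYP-D3(BJ)/def2-SVP in the gas phase.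

How high, then, is the climb from the reactant end? The computed answer is a barrier in electronic energy above the minimum at the reactant end of the path at B3LYP-D3(BJ)/def2-SVP in the gas phase that comes to 78.0 kcal/mol. Beside it stands a barrier in electronic energy above the minimum at the reactant end of the path at ωB97M-V/def2-TZVP//B3LYP-D3(BJ)/def2-SVP in the gas phase that comes to 79.3 kcal/mol.

Where does the transition state lie on the stretch we have walked? The transition state lies at 61% of the stretch of the path in which the bonds change, and judged by how far the bond changes have come, the transition state is central.

And do the four bonds change together, or one after the other? The path has a single stage. Along the path C3-O7 changes before C3-N9, and along the path C3-O7 changes before C8-O7. For the two remaining pairs, along the path C8-N9 lags behind C3-O7, and along the path C8-O7 lags behind C3-N9. C3-O7 is half changed at 26% of the stretch of the path in which the bonds change, and C3-N9 is half changed at 56% of that stretch. C8-N9 is half changed at 70% of that stretch, and C8-O7 is half changed at 77% of that stretch.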